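Which bonds change in the step `F[C@@H:5]1[CH:6]=[CH:3][S:2]1>>F/[CH:5]=[CH:6]/[CH:3]=[S:2]`, and how high is its barrier? The one bond to break is S2-C5, and the atoms of every bond to be made are already joined: C6-C5 and S2-C3 rise to double bonds, and C3-C6 drops to a single bond. The step drawn here, read from left to right, is a four-electron ring opening of a 2H-thiete. The reactant is a four-membered ring of S2, C3, C6 and C5, with its one double bond between C3 and C6. C5 is the saturated ring carbon: it carries the fluorine and one hydrogen, and it is a stereocentre, drawn with one defined configuration. C3 and C6 each carry one hydrogen. The product has no ring and no stereocentre. It is an open chain with S2 at one end, bound to C3 alone, and C5 at the other, where the fluorine and the hydrogen now sit on a double-bonded carbon. The C6-C5 double bond is drawn trans, with the fluorine and C3 on opposite sides.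

Harmonic frequencies, geometries and energies all come from B3LYP-D3(BJ)/def2-SVP; an ideal gas, 1 atm, 298.15 K; both barriers are heights above the reactant at its lowest located minimum; throughout this class one molecule passes through the saddle point. Zero-point energy, thermal enthalpy and entropy all change on the way up; the first two changes, and minus the temperature times the third, make the electronic barrier a free energy of activation. The correction of -0.8 kcal/mol carries this step's electronic barrier, 14.3 kcal/mol, to the barrier in free energy, 13.5 kcal/mol. Four in five of 106 counted steps of the class show a correction from -1.9 kcal/mol to -0.5 kcal/mol, median -1.2 kcal/mol; this step's correction lies inside that range. A margin of 0.7 kcal/mol around the electronic barrier less 1.2 kcal/mol took in at least four in five of these steps: keep it for a further step. Checked on this step itself: 13.1 kcal/mol from the rule, 13.5 kcal/mol from the calculation, a distance of 0.4 kcal/mol, inside the margin.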